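Question: what does the amine oxide of this step become, and which bonds between which labelled atoms are new or gone?

Answer: in `CCC/[CH:1]=[CH:9]/[CH2:3][N+:6](C)(C)[O-:5]>>CCC[C@H:1]([CH:9]=[CH2:3])[O:5][N:6](C)C`, a propyl group sits on C1, one end of the trans double bond C1-C9, and C9 carries the methylene carbon C3, which is bonded to the positively charged N6. As drawn, from left to right, this step is a [2,3]-Meisenheimer rearrangement of an allylic amine oxide.

The reactant is neutral overall and carries two formal charges: N6, with its two methyl groups, bears the plus charge, and O5, bonded to N6 alone, bears the minus charge. The product is an uncharged hydroxylamine derivative in which O5 links N6 to C1. On the product side C1-O5 forms, a new bond between the oxygen and the carbon at the propyl end of the double bond. C3-N6 breaks, which detaches the nitrogen from the methylene carbon. Along the three-carbon unit, C1-C9 drops to a single bond and C9-C3 rises to a double bond. C3 is a terminal methylene carbon of a vinyl group on the product side. With the new bond to O5, C1 is a stereocentre, and the product is drawn as one enantiomer. The formal charges on N6 and O5 are gone on the product side.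

Both reaction energies are differences between the reactant and the product, each at its lowest located minimum, product side less reactant side; the class is one in which one molecule becomes another; the geometries, the harmonic frequencies and the energies all come from one level, B3LYP-D3(BJ)/def2-SVP in the gas phase; 298.15 K, every species an ideal gas at 1 atm; the entropy term means minus the temperature times the entropy of the product side less that of the reactant side, so lost entropy shows as a plus. The correction of this step is -2.6 kcal/mol: its reaction energy is -15.4 kcal/mol in electronic energy and -18.0 kcal/mol in free energy. The entropy term alone comes to -1.8 kcal/mol: as many molecules leave as entered, and what changes is mostly vibration; beside the entropy term stands -0.8 kcal/mol of zero-point energy and thermal enthalpy. Over all 17,607 computed steps in which one molecule becomes another, whatever their class, none larger than 26 non-hydrogen atoms, +0.1 kcal/mol is the median correction, and from -1.6 kcal/mol to +3.1 kcal/mol lie four in five; so the rule by the count of molecules reads, for a step of no known class: its electronic reaction energy unchanged, with 3.0 kcal/mol as the margin. Taken by itself, this class has 91 counted steps with a median correction of -1.8 kcal/mol, and -2.5 kcal/mol to -1.0 kcal/mol holds four in five; the step told here stands under that range. On a further step of the class the estimate of the reaction energy in free energy is its electronic reaction energy less 1.8 kcal/mol, with a margin of 0.8 kcal/mol, and at least four in five of the counted corrections lie that near the median; the margins told here describe the correction's spread, not the reaction energy's accuracy. On this step the rule by the count of molecules adds nothing: -15.4 kcal/mol against -18.0 kcal/mol computed, 2.6 kcal/mol apart, inside the count's margin of 3.0 kcal/mol. By the class's median, -15.4 kcal/mol less 1.8 kcal/mol, the estimate for this step is -17.2 kcal/mol: a gap of 0.8 kcal/mol to the computed -18.0 kcal/mol, inside the class's margin of 0.8 kcal/mol; the nearer estimate is the class's; a step beyond the end of the class's range that lies nearer the median can still lie inside the class's margin, which is that range's longer side.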